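In `C[C@H:6]1[O:8][CH:5]=[C:4]1F>>C/[CH:6]=[C:4](\F)[CH:5]=[O:8]`, which bonds among C4, C5, C6 and O8 have to be made and broken?

As drawn, from left to right, this step is a four-electron ring opening of a 2H-oxete.

O8-C6 breaks, and no bond forms between atoms that were unbonded in the reactant. O8-C5 rises to a double bond, C4-C6 rises to a double bond, and C5-C4 drops to a single bond. The reactant is a four-membered ring of C4, C5, O8 and C6. C4 carries the fluorine, C5 one hydrogen, and C6 one hydrogen and a methyl group; C6 is a stereocentre. The product is an open chain, an aldehyde with C5 as its carbonyl carbon and O8 as its oxygen. Its C4-C6 double bond is drawn with the methyl group and the fluorine on the same side.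

Nothing was optimised in a solvent model: the gas-phase geometries are kept, and the energy in such a model is computed on them as they are; the zero of every barrier is the reactant at its lowest located minimum; the level is B3LYP-D3(BJ)/def2-SVP throughout, and the kind of energy is electronic. This step's barrier stands at 24.2 kcal/mol in the gas phase and at 22.9 kcal/mol in a conductor-like polarizable continuum model of acetonitrile: the change of medium shifts the barrier by -1.3 kcal/mol. Taking the 318 counted steps of the class together, a median shift of -1.7 kcal/mol is found, and a span of -2.4 kcal/mol to -0.8 kcal/mol for eight of ten; this step is one of the counted; it lies within that span. If a further step of this class is in question, the class's rule gives that step's barrier in the conductor-like model of acetonitrile as the one in the gas phase less 1.7 kcal/mol; the margin on that is 0.9 kcal/mol (so far does the span reach from its median); the margin speaks of the shift alone and leaves open whether the continuum model is right; at 0.9 kcal/mol the margin is over half of the median's 1.7 kcal/mol: the rule says which way the barrier shifts rather than how far. Carried out on this step, the rule gives 24.2 kcal/mol less 1.7 kcal/mol, that is 22.5 kcal/mol, and the calculation in the conductor-like model of acetonitrile has 22.9 kcal/mol; the gap, 0.4 kcal/mol, lies inside the margin; the barrier in the gas phase, left as it is, lies 1.3 kcal/mol from the value computed in the conductor-like model of acetonitrile.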